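I start with what stays the same. The alkenyl chain, the benzene ring with its fused six-membered ring and the methyl on the ring nitrogen sit unchanged on both sides. Here is the step: `CCCCCCCC/C=C/[C@@H]1C[C:2](=[O:4])c2ccccc2N1C.[RuH2:1]<-1<-2(<-[P](C)(CC[NH:5]2CC[P]1(C)C)C)<-[C-]#[O+]>>CCCCCCCC/C=C/[C@@H]1C[C@H:2]([O-:4])c2ccccc2N1C.[RuH+:1]<-1<-2(<-[C-]#[O+])<-[NH:5](CC[P]1(C)C)CC[P]2(C)C`. In the drawing an arrow marks a bond for which the ligand gives both electrons. The two molecules make up one complex at the start. Ru1 carries two hydrides, H1 among them. The ligands on Ru1 at the start include carbon monoxide and an amine pincer with two dimethylphosphino arms. As drawn, C2-H1 forms while Ru1-H1 breaks. In kind, the step is a hydride transfer from ruthenium to a carbonyl carbon, which gives an ion pair. The acceptor is C2, the ketone carbon beside the benzene ring, with O4 on it. OrbMol v2 (a neural network potential) supplied both geometries and energies. N5 carries H5, and I keep an eye on that hydrogen.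

The forecaster saw the structures, the type of step, the method and a remark on the start, and no number. The forecaster judged that the metal held two hydrides opposite one another, which left H1 weakly held and strongly nucleophilic, and it reasoned that the electron-rich phosphino arms added to this while the carbon monoxide withdrew too little to cancel it. It expected H1 to leave by an outer-sphere path, with no prior attachment of the ketone to the metal. It judged C2 less electrophilic, as the ortho amine on the ring pushed density into the carbonyl, and it reasoned that reduction gave up the conjugation, which raised both the barrier and the end energy somewhat. It expected the alkenyl chain to matter only sterically. The forecaster took H5 on N5 as the key stabiliser, with a hydrogen bond to O4 that grew stronger as charge built on oxygen. It reasoned that separating charge was costly in the gas phase but that the product stayed a tight pair, and it expected a moderately uphill step with the pair lying just below the saddle. As the step ran uphill, it expected a somewhat late saddle, with H1 well stretched from Ru1.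

Now the calculation, and first the moving hydrogen. C2-H1 is 1.58 Å at the top; the guess of 1.50 Å for C2-H1 at the saddle point lay 0.08 Å too short. At the top Ru1-H1 comes to 1.75 Å; the guess of 1.90 Å for Ru1-H1 in the transition state was 0.15 Å too long. The angle Ru1-H1-C2 is 151° at the top. Then I look at the other hydrogen. N5-H5 comes to 1.04 Å at the top, and at the top O4···H5 stands at 1.71 Å. The angle N5-H5-O4 is 165° at the top. At the top O4-C2 reads 1.26 Å. Ru1-N5 is 2.18 Å at the top. Bond lengths at the start and the end are left out, as too few were checked. Though it is not drawn, at the end H1 is still held by Ru1 as well. At the end H5 is still on N5 and holds O4, and the two ions lie together as a pair.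

OrbMol v2 approximates ωB97M-V/def2-TZVPD, and a small network trained at this level on like steps corrected its electronic energies. Now I want the energies. The zero is the first minimum, in gas-phase electronic energy. The step takes a climb of 7.0 kcal/mol to the saddle point. Only one starting conformer and arrangement of the partners was followed. For the barrier the forecast came to 11.0 kcal/mol, 4.0 kcal/mol too high. The end lies 4.5 kcal/mol above the start. The guess for the end minus the start, 6.0 kcal/mol, lay 1.5 kcal/mol too high. Last, my margins. In one direction, forward or back, the barrier is near the method's error. Electronic energies hold no zero-point energy, and a hydrogen moves in this step.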